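Structures first: `[n:10]1[c:4]([n:1][n:5][c:7]([n:2]1)-c1ccc(C(=O)Nc2nc3sc(N)nc3c(O)n2)cc1)C.[C@@H]12C[C@@H]([CH:11]=[CH:8]1)CC2>>[C@H]12CC[C@H]([C@H:11]3[C@:7]4(c5ccc(cc5)C(Nc5nc6c(c(n5)O)nc(N)s6)=O)[N:2]=[N:10][C@@:4]([C@@H:8]13)(C)[N:1]=[N:5]4)C2`. On the left stand the substrate and the norbornene. The substrate holds a six-membered ring of four nitrogens and two carbons. In that ring C4 carries the methyl group and C7 carries the aryl ring. That aryl ring bears an amide, and the amide nitrogen is bonded to a fused bicyclic heterocycle. In the norbornene, C11 and C8 are the two carbons of the double bond. In the product, C7-C11 and C4-C8 are new bonds and C11-C8 turns into a single bond. N10-N2 and N5-N1 are drawn as double bonds there, and all four nitrogens stay in the molecule.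

This is a cycloaddition of an alkene to a tetrazine, as far as the bicycle that still holds nitrogen.

The forecaster was shown the structures, the changing bonds, the method and what was asked, but no number. The forecaster reasoned that the electron-poor ring should act as the diene through C4 and C7. The alkene should be the electron-rich partner. The forecaster reasoned that its pyramidalised double bond would need little distortion. The substrate ring would have to pucker into a boat at some cost. Its low-lying empty orbital should interact strongly with the filled orbital of the alkene. The amide carbonyl and the fused heterocycle should lower that orbital slightly further. The methyl group should slow the step a little. The forecaster expected dispersion and early attraction between the partners to help the electronic barrier in the gas phase.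

For the geometry, both forming bonds were expected to be long at the transition state. The forecaster assumed a nearly symmetric alkene and expected only mild asynchrony. The forecaster pictured C4 with its small methyl group as the easier carbon to reach. The aryl ring on C7 should stay conjugated and should stabilise charge or radical character left on C7. The forecaster therefore expected C4-C8 to be the shorter of the two forming bonds and C7-C11 the longer.

Behind both geometries and energies stands OrbMol v2, a neural network potential. The potential was built to copy ωB97M-V with def2-TZVPD. A small network taught on like steps at the potential's target DFT level corrected both geometries and energies. Barriers are counted from the isolated molecules, as gas-phase electronic energy.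

Overall, the step comes with an energy change of -28.8 kcal/mol between the separate, relaxed molecules of the two sides. How high is the climb? The computation returns a barrier of 8.2 kcal/mol. The blind guess of 9.0 kcal/mol for the barrier lies 0.8 kcal/mol over the calculated value. A single starting conformer underlies the barrier.

Now the bonds at the saddle point. GFN2-xTB supplied charges and Wiberg bond orders. The forming pair shows a C7-C11 bond order of 0.26 at the saddle and a C4-C8 bond order of 0.30. The alkene bond stands at a C11-C8 bond order of 1.52. Around C7 the ring has an N2-C7 bond order of 1.22 and a C7-N5 bond order of 1.26. Around C4 it has a C4-N10 bond order of 1.21 and a C4-N1 bond order of 1.25. The two nitrogen pairs show an N10-N2 bond order of 1.56 and an N5-N1 bond order of 1.51.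

Lengths next, with the finished bonds for scale. The optimised structure has C7-C11 of length 1.56 Å in the path's last minimum and C4-C8 measuring 1.55 Å at the path's product end. Back to the saddle point picture: the calculation yields C7-C11 measuring 2.21 Å in the transition state. The forecast of 2.29 Å for C7-C11 is 0.08 Å longer than the calculated value. Its counterpart shows a C4-C8 length of 2.14 Å in the transition structure. The guess of 2.20 Å for C4-C8 is 0.06 Å longer than the calculated value.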